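Two bonds change in `CCC(CC)[S@@H+:2][SiH2-:8]>>CCC(CC)[S:2][SiH3:8]`: Si8-H2 forms and S2-H2 breaks. H2 passes from S2 to the neighbouring Si8, while S2 and Si8 remain joined to each other. The positive charge on S2 and the negative charge on Si8 of the drawn reactant are both gone in the drawn product. S2 also carries a carbon atom, and that carbon holds the one variable of this pair. In the ethyl member, `CCC(CC)[SH+:2][SiH2-:8]`, it bears two ethyl groups; in the 2-fluorophenyl member, `Fc1ccccc1C([SH+:2][SiH2-:8])c1ccccc1F`, it bears two 2-fluorophenyl groups. The exchanged groups therefore stand on no reacting atom. They are attached to the carbon next to S2, the atom that loses a bond, and Si8, the atom that gains one, lies one bond beyond S2. Does an exchange at this position alter the height of the barrier? Does it alter the transition state, at the bond on S2 or at the bond on Si8? And where does the step end?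

Energies are given in electronic energy at ωB97M-V/def2-TZVP//B3LYP-D3(BJ)/def2-SVP in the gas phase and a barrier is counted from the reactant at its lowest located minimum, unless something else is named. In the calculation, going from the ethyl member to the 2-fluorophenyl member lowers the barrier in electronic energy above the reactant at its lowest located minimum at ωB97M-V/def2-TZVP//B3LYP-D3(BJ)/def2-SVP in the gas phase by 1.2 kcal/mol, from 20.0 kcal/mol to 18.8 kcal/mol.

S2 is the reacting atom joined to the carbon that carries the exchanged groups. The bond to examine next is S2-H2, and then Si8-H2. The ethyl member has lengths of 1.65 Å for Si8-H2 and 1.62 Å for S2-H2 at the transition state of the ethyl member. The 2-fluorophenyl member has lengths of 1.68 Å for Si8-H2 and 1.60 Å for S2-H2 at the transition state of the 2-fluorophenyl member. For the progress of the bonds, bond orders are Wiberg bond orders in the IAO basis, at B3LYP-D3(BJ)/def2-SVP. Set side by side, the two members are about the same in the S2-H2 distance, the mean share of their change in bond order that the two forming and breaking bonds have made and the synchronicity, all at the transition state. That comparison names S2-H2 and leaves Si8-H2 to the two lengths given above.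

Which of the two bonds has come further in each member? At the transition state of the ethyl member, Si8-H2 and S2-H2 are about equally far along, and at the transition state of the 2-fluorophenyl member, Si8-H2 and S2-H2 are about equally far along. Where on the path does the saddle point stand? The transition state is central in both members.

What remains is the product end of the step. The reaction energy in electronic energy between the reactant and the product, each at its lowest located minimum at ωB97M-V/def2-TZVP//B3LYP-D3(BJ)/def2-SVP in the gas phase for the ethyl member, -43.5 kcal/mol, is higher than that for the 2-fluorophenyl member, -44.9 kcal/mol. A final look goes to the barrier from the geometry calculation itself: the barrier in electronic energy above the reactant at its lowest located minimum at B3LYP-D3(BJ)/def2-SVP in the gas phase for the ethyl member, 16.3 kcal/mol, and that for the 2-fluorophenyl member, 16.0 kcal/mol, are about the same.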